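For the step `Fc1ccccc1[C:2]#[N+:7][S-:9].C/[CH:6]=[CH:5]\C=O>>C[C@@H:6]1[S:9][N:7]=[C:2](c2ccccc2F)[C@@H:5]1C=O`, how far apart do the barriers from two kinds of calculation stand, does this step go with its class, and what is to be allowed for on a next step of the class?

In `Fc1ccccc1[C:2]#[N+:7][S-:9]` the carbon C2 carries a phenyl ring with a fluorine ortho to the point of attachment, and C2 is triply bonded to N7, which bears a formal positive charge. N7 is joined in turn to the sulfur S9, which bears a formal negative charge and has no other neighbour. In `C/[CH:6]=[CH:5]\C=O` a methyl group and one hydrogen sit on C6, a formyl group and one hydrogen sit on C5, and a double bond joins C5 and C6. As drawn, from left to right, this step is a 1,3-dipolar cycloaddition of a nitrile sulfide to an alkene. The ends of the three-atom chain C2, N7, S9 take up the new bonds, and the two alkene carbons are their partners. C2-C5 forms, joining the carbon that bears the fluorophenyl ring to the carbon that bears the formyl group. S9-C6 forms, joining the sulfur to the carbon that bears the methyl group. C5-C6 drops to a single bond. C2-N7 is drawn as a triple bond in the reactant and as a double bond in the product. The link between sulfur and nitrogen is drawn single on both sides, and the formal charges on N7 and S9 are gone from the drawing. New in the product is a five-membered ring of C2, C5, C6, S9 and N7, in which C5 and C6 are stereocentres.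

On geometries from B3LYP-D3(BJ)/def2-SVP throughout: electronic energies in the gas phase, with barriers from the separated molecules. At B3LYP/def2-SVP this step's barrier is 12.7 kcal/mol, at B3LYP-D3(BJ)/def2-SVP 2.7 kcal/mol: a move by -10.0 kcal/mol. Among the 453 steps of its class computed alike the median move is -9.6 kcal/mol; between -11.5 kcal/mol and -7.5 kcal/mol lie eight of ten: this step lies inside that span. Add the class's median to a barrier at B3LYP/def2-SVP: in eight of ten or more of these steps the sum lay within 2.1 kcal/mol of the barrier at B3LYP-D3(BJ)/def2-SVP; on a next step of the class allow for as much. This step's own sum, 3.1 kcal/mol, misses its barrier at B3LYP-D3(BJ)/def2-SVP by 0.4 kcal/mol: within the allowance.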